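The question is how high the barrier of this step is and how its value moves with level of theory and medium.

In `C[N:3]=[N+:5]=[N-:2].CN(C)C(=O)[C:6](C)=[CH2:4]>>CN(C)C(=O)[C@:6]1(C)[N:3](C)[N:5]=[N:2][CH2:4]1`, N3 of the azide carries a methyl group and stands next to N5, the central nitrogen with the formal positive charge, while N2 is the terminal nitrogen with the formal negative charge. C6 of the alkene carries a methyl group and the dimethylamide group, and C4 is a methylene end. The new bonds N3-C6 and N2-C4 close a five-membered ring. C6-C4 drops to a single bond, and so does N3-N5. As drawn, from left to right, this step is a 1,3-dipolar cycloaddition of an azide to an alkene.

The forecaster reasoned that the amide group on C6 would draw electrons from the double bond and make the addition easier than with a plain alkene. It reasoned that a tertiary amide would be only partly conjugated with the double bond, so its help should be muted. The forecaster argued that C6 would become a quaternary carbon and that this should work against the addition. The forecaster concluded that the barrier should lie above that of a simple terminal alkene with the same azide. The forecaster thought that two new bonds would be paid for by one pi bond of the alkene and one of the azide. It also expected a cost from the lost conjugation of the carbonyl group and from the quaternary centre. It judged that the energy released should be moderate.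

Now the energy scale: the level is ωB97M-V/def2-TZVP//B3LYP-D3(BJ)/def2-SVP in the gas phase, the energies are given in electronic energy and a barrier is counted from the separated molecules, unless something else is named. For this saddle point the calculation gives a barrier of 21.5 kcal/mol at ωB97M-V/def2-TZVP//B3LYP-D3(BJ)/def2-SVP in the gas phase, in electronic energy, above the separated molecules. The blind forecast of 23.0 kcal/mol for the barrier in electronic energy above the separated molecules at ωB97M-V/def2-TZVP//B3LYP-D3(BJ)/def2-SVP in the gas phase lies 1.5 kcal/mol over the calculated value and counts as a hit.

Next comes the level of theory. Keeping the structures of the saddle point and of the minima on both sides as B3LYP-D3(BJ)/def2-SVP gave them, the barrier in electronic energy above the separated molecules in the gas phase is 15.0 kcal/mol at B3LYP-D3(BJ)/def2-SVP, 14.1 kcal/mol at B3LYP-D3(BJ)/6-31G(d), 20.1 kcal/mol at B3LYP-D3(BJ)/def2-TZVP, 19.1 kcal/mol at ωB97X-D/def2-SVP and 21.5 kcal/mol at ωB97M-V/def2-TZVP. Each value can be set against the level that supplied the geometries. In the first comparison, in electronic energy in the gas phase, the change from B3LYP-D3(BJ)/def2-SVP to B3LYP-D3(BJ)/6-31G(d)//B3LYP-D3(BJ)/def2-SVP moves the barrier, counted from the separated molecules, by 0.9 kcal/mol: the two values count as about the same. In the second, in electronic energy in the gas phase, the change from B3LYP-D3(BJ)/def2-SVP to B3LYP-D3(BJ)/def2-TZVP//B3LYP-D3(BJ)/def2-SVP raises the barrier, counted from the separated molecules, by 5.1 kcal/mol. In the third, in electronic energy in the gas phase, the change from B3LYP-D3(BJ)/def2-SVP to ωB97X-D/def2-SVP//B3LYP-D3(BJ)/def2-SVP raises the barrier, counted from the separated molecules, by 4.1 kcal/mol.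

Last come the continuum media. First, the barrier, counted from the separated molecules, rises by 2.8 kcal/mol on the way from the gas phase into a conductor-like polarizable continuum model of acetonitrile, at B3LYP-D3(BJ)/def2-SVP, in electronic energy. Next, the barrier, counted from the separated molecules, rises by 1.2 kcal/mol on the way from the gas phase into the SMD (solvation model based on density) continuum model of acetonitrile, at B3LYP-D3(BJ)/def2-SVP, in electronic energy. In the third medium, the barrier, counted from the separated molecules, rises by 1.6 kcal/mol on the way from the gas phase into a conductor-like polarizable continuum model of toluene, at B3LYP-D3(BJ)/def2-SVP, in electronic energy. In the fourth, the barrier, counted from the separated molecules, moves by 0.1 kcal/mol on the way from the gas phase into the SMD (solvation model based on density) continuum model of toluene, at B3LYP-D3(BJ)/def2-SVP, in electronic energy: the two values count as about the same.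

The step leads to the closed ring. The path has a reaction energy of -16.0 kcal/mol at B3LYP-D3(BJ)/def2-SVP in the gas phase, in electronic energy, between the minima at the two ends of the path. The step shows a reaction energy of -21.7 kcal/mol at ωB97M-V/def2-TZVP//B3LYP-D3(BJ)/def2-SVP in the gas phase, in electronic energy, between the minima at the two ends of the path. It also shows a reaction energy of -30.5 kcal/mol at ωB97M-V/def2-TZVP//B3LYP-D3(BJ)/def2-SVP in the gas phase, in electronic energy, between the separate, relaxed molecules of the two sides. The blind forecast of -22.0 kcal/mol for the reaction energy in electronic energy between the separate, relaxed molecules of the two sides at ωB97M-V/def2-TZVP//B3LYP-D3(BJ)/def2-SVP in the gas phase lies 8.5 kcal/mol over the calculated value.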